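In `CC(C)(C)[N+:2](=[CH2:1])[O-:5].FC[C:4]#[CH:7]>>CC(C)(C)[N:2]1[CH2:1][C:4](CF)=[CH:7][O:5]1` a tert-butyl group sits on N2, which carries the formal positive charge and is bonded to O5 with its formal negative charge, and C1 is an unsubstituted methylene end. On the other partner the fluoromethyl group stands on C4, and C7 is the terminal carbon with its hydrogen. Two bonds must form, C1-C4 and O5-C7, and these close a ring of five atoms that also holds N2. As drawn, C1-N2 drops to a single bond and C4-C7 drops from a triple to a double bond. The step drawn here, read from left to right, is a 1,3-dipolar cycloaddition of a nitrone to an alkyne.

One would expect the unstabilised nitrone carbon C1 to be quite reactive. The forecaster reasoned that the fluoromethyl group would activate the alkyne only weakly. It argued that the linear alkyne would have to bend and that little polarization would drive the path. The forecaster concluded that the barrier should be that of an unactivated nitrone meeting a weakly activated alkyne. For the reaction energy the forecaster reasoned that two pi bonds would give way to two new single bonds. It expected a strong carbon-oxygen single bond among them and a stable double bond left in the ring. The forecaster argued that an alkyne should release more energy than an alkene partner because its pi system would be weaker.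

For every number from here on, unless something else is named, an energy here is an electronic energy at ωB97M-V/def2-TZVP on geometries from B3LYP-D3(BJ)/def2-SVP in the gas phase and a barrier is counted from the separated molecules. The calculation arrives at a barrier of 10.6 kcal/mol above the separated molecules, in electronic energy at ωB97M-V/def2-TZVP//B3LYP-D3(BJ)/def2-SVP in the gas phase. The blind forecast of 15.0 kcal/mol for the barrier in electronic energy above the separated molecules at ωB97M-V/def2-TZVP//B3LYP-D3(BJ)/def2-SVP in the gas phase proved 4.4 kcal/mol too high.

A second starting point is the complex that the two partners form. From there the computed path has a barrier of 16.6 kcal/mol above the complex of the two partners, in electronic energy at ωB97M-V/def2-TZVP//B3LYP-D3(BJ)/def2-SVP in the gas phase. Counted from the complex of the two partners the barrier in electronic energy at B3LYP-D3(BJ)/def2-SVP in the gas phase is 9.2 kcal/mol higher than counted from the separated molecules. The depth of the complex is no sharp number here: in a double-zeta basis close partners borrow each other's basis functions, and that lowers both the complex and the transition state by a few kcal/mol against the separated molecules.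

One set of structures, the saddle point and the minima on both sides as optimised at B3LYP-D3(BJ)/def2-SVP, gives a barrier in electronic energy above the separated molecules in the gas phase of 4.8 kcal/mol at B3LYP-D3(BJ)/def2-SVP, 11.5 kcal/mol at B3LYP/6-31G(d), 6.5 kcal/mol at M06-2X/6-31G(d), 11.5 kcal/mol at M06-2X/def2-TZVP and 10.6 kcal/mol at ωB97M-V/def2-TZVP. Each of these can also be stated as a shift from the level of the geometries. The first case: in electronic energy in the gas phase, the change from B3LYP-D3(BJ)/def2-SVP to B3LYP/6-31G(d)//B3LYP-D3(BJ)/def2-SVP raises the barrier, counted from the separated molecules, by 6.7 kcal/mol. Next, in electronic energy in the gas phase, the change from B3LYP-D3(BJ)/def2-SVP to M06-2X/6-31G(d)//B3LYP-D3(BJ)/def2-SVP raises the barrier, counted from the separated molecules, by 1.7 kcal/mol. Then, in electronic energy in the gas phase, the change from B3LYP-D3(BJ)/def2-SVP to M06-2X/def2-TZVP//B3LYP-D3(BJ)/def2-SVP raises the barrier, counted from the separated molecules, by 6.7 kcal/mol.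

A change of medium comes last. The barrier, counted from the separated molecules, rises by 4.3 kcal/mol on the way from the gas phase into a conductor-like polarizable continuum model of acetonitrile, at B3LYP-D3(BJ)/def2-SVP, in electronic energy, and the barrier, counted from the separated molecules, rises by 3.3 kcal/mol on the way from the gas phase into the SMD (solvation model based on density) continuum model of acetonitrile, at B3LYP-D3(BJ)/def2-SVP, in electronic energy. Of the remaining two settings, the barrier, counted from the separated molecules, rises by 2.3 kcal/mol on the way from the gas phase into a conductor-like polarizable continuum model of toluene, at B3LYP-D3(BJ)/def2-SVP, in electronic energy, and the barrier, counted from the separated molecules, rises by 1.7 kcal/mol on the way from the gas phase into the SMD (solvation model based on density) continuum model of toluene, at B3LYP-D3(BJ)/def2-SVP, in electronic energy.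

The step ends with a reaction energy that comes to -52.5 kcal/mol between the separate, relaxed molecules of the two sides, in electronic energy at ωB97M-V/def2-TZVP//B3LYP-D3(BJ)/def2-SVP in the gas phase. The blind forecast of -41.0 kcal/mol for the reaction energy in electronic energy between the separate, relaxed molecules of the two sides at ωB97M-V/def2-TZVP//B3LYP-D3(BJ)/def2-SVP in the gas phase proved 11.5 kcal/mol too high. The path itself shows a reaction energy that comes to -46.5 kcal/mol between the minima at the two ends of the path, in electronic energy at ωB97M-V/def2-TZVP//B3LYP-D3(BJ)/def2-SVP in the gas phase. The geometries' own level yields a reaction energy that comes to -43.2 kcal/mol between the minima at the two ends of the path, in electronic energy at B3LYP-D3(BJ)/def2-SVP in the gas phase.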